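`CC(C)O/[CH:8]=[CH:1]\[CH2:6][O:4][C:3]#[N:5]>>CC(C)O[C@@H:8]([CH:1]=[CH2:6])[N:5]=[C:3]=[O:4]`

`COc1cccc(/[CH:8]=[CH:1]\[CH2:6][O:4][C:3]#[N:5])c1>>COc1cccc([C@@H:8]([CH:1]=[CH2:6])[N:5]=[C:3]=[O:4])c1`

Taken from left to right as drawn, the one reaction is a [3,3]-sigmatropic rearrangement of an allylic cyanate or thiocyanate to an isocyanate or isothiocyanate and so is the other.

Both members are built on the same labelled chain: C8, C1, C6, O4, C3 and N5. On the left-hand side of each, C8 and C1 share a double bond, C6 is a methylene carbon, and O4 joins C6 to the cyano group made up of C3 and N5. On the right-hand side of each stands an isocyanate: N5 is bonded to C8, C8 carries a hydrogen and C1, and C1 and C6 form a terminal vinyl group. The right-hand side has the new bond N5-C8, and O4-C6 is lost. C3-O4 rises to a double bond, C6-C1 rises to a double bond, and C1-C8 drops to a single bond. N5 is triple-bonded to C3 on the left-hand side and double-bonded to it on the right-hand side. The one changed group sits directly on C8, an atom whose bonds change, on both sides of each reaction. In the isopropoxy member it is an isopropoxy group, attached through its oxygen. In the 3-methoxyphenyl member it is a 3-methoxyphenyl group, attached through a ring carbon, with the methoxy group meta to that carbon.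

Either member's reaction energy is a difference between the reactant and the product, each at its lowest located minimum: right-hand side less left-hand side; neither kind of energy has structures of its own: structures and harmonic frequencies are those of B3LYP-D3(BJ)/def2-SVP; the level B3LYP-D3(BJ)/def2-SVP and the gas phase are common to the four reaction energies; lower means further towards the negative; at 1.0 kcal/mol or less apart, two reaction energies are too close to call; the zero-point-corrected energy of a molecule is its electronic energy together with what its harmonic vibrations hold at absolute zero. The isopropoxy member has a reaction energy of -25.0 kcal/mol in electronic energy, the 3-methoxyphenyl member one of -26.1 kcal/mol; the difference comes to 1.1 kcal/mol, and the lower value belongs to the 3-methoxyphenyl member. The isopropoxy member's reaction energy in the zero-point-corrected energy amounts to -25.2 kcal/mol, the 3-methoxyphenyl member's to -26.4 kcal/mol; the 3-methoxyphenyl member's reaction energy is the lower of the two, by 1.2 kcal/mol. The 3-methoxyphenyl member's reaction energy less the isopropoxy member's equals the energy of an exchange on paper, in which the 3-methoxyphenyl member's reaction runs forwards and the isopropoxy member's backwards. As the kind of energy changes, the isopropoxy member's reaction energy shifts by -0.2 kcal/mol, the 3-methoxyphenyl member's by -0.3 kcal/mol: the difference goes from -1.1 kcal/mol to -1.2 kcal/mol, a change of 0.1 kcal/mol. Within the class (205 counted pairs from 147 reactions), the median shift of a reaction energy is 0.4 kcal/mol in size, the median change of a difference 0.2 kcal/mol; eight in ten differences change by 0.4 kcal/mol or less; ranking is possible in electronic energy for 151 pairs: in the zero-point-corrected energy the ranking comes out the same in 148, opposite in none, too close to call in 3; this pair is part of that count. Looking ahead to the next pair of this class, carry the difference in electronic energy over unchanged; eight times out of ten the difference in the zero-point-corrected energy lies within 0.4 kcal/mol of that; the ranking is kept in 148 of 151 ranked pairs; for a single reaction energy the median shift is 0.4 kcal/mol, two times the difference's 0.2 kcal/mol or more; the 0.4 kcal/mol reflects how the differences scatter, not how accurate the harmonic treatment is. For this pair the rule is off by 0.1 kcal/mol, a miss within the 0.4 kcal/mol that covers eight pairs in ten; the 3-methoxyphenyl member stays the lower member, in electronic energy and in the zero-point-corrected energy.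

How often such an estimate holds was counted on some computed cases of the class; for further cases it may hold less often.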